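This case concerns a single step, drawn as `C[C:7](/[CH:1]=[N:8]/c1ccc(-c2ccncc2)cc1)=[N+:2]=[N-:4]>>C[c:7]1[cH:1][n:8](-c2ccc(-c3ccncc3)cc2)[n:4][n:2]1`. In the structure on the left, C7 carries a methyl group and belongs to a diazo unit, with N2 as its central nitrogen and N4 as its terminal nitrogen. Beside C7 stands C1, a carbon bearing one hydrogen, and C1 is joined by a double bond to the imine nitrogen N8. N8 carries an aryl ring of six carbons, and at the para position that ring bears a second six-membered ring, which holds one nitrogen and is attached through the carbon para to that nitrogen. The formal charges of the reactant sit on the diazo unit: plus on N2 and minus on N4.

The atoms N8, C1, C7, N2 and N4 form an open chain with a nitrogen at each end, so joining those ends closes a ring. The product as drawn holds a five-membered ring of two carbons and three nitrogens, and it bears no formal charge. Read round that ring, the sequence runs N8, N4, N2, C7, C1 and back to N8. C7 keeps its methyl group, C1 keeps its hydrogen, and N8 keeps its aryl group. N8-N4 is the one new bond, and the drawing shows no bond lost. C1-C7 rises to a double bond, and N8-C1 and C7-N2 each drop to a single bond. The two aryl rings take part in no bond change as drawn. What the drawing leaves open is how high the barrier to this ring closure is.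

Each number in a solvent rests on single points at the gas-phase geometries, in electronic energy at B3LYP-D3(BJ)/def2-SVP, and is set against the gas phase; the barrier is counted from the minimum at the reactant end of the path; up to 0.5 kcal/mol counts as about the same. The calculation finds a barrier of 6.7 kcal/mol in the gas phase for the ring closure. For acetonitrile, the conductor-like model raises the barrier by 0.8 kcal/mol; SMD raises it by 0.2 kcal/mol: the second counts as about the same as in the gas phase. For toluene, the conductor-like model raises the barrier by 0.5 kcal/mol; SMD lowers it by 0.2 kcal/mol: both count as about the same as in the gas phase. Acetonitrile and toluene leave the barrier about where the other does, 0.3 kcal/mol apart, both in the conductor-like model. Charges are IAO charges. The labelled atoms are the five atoms of the chain as drawn, C1, C7, N2, N4 and N8: at them N8-N4 forms, C1-C7 rises to a double bond, N8-C1 and C7-N2 each drop to a single bond, and the computed order of N2-N4 changes as well. Signs aside, the labelled atoms bear 0.24 e less charge at the transition state than at the reactant end of the path. In every 100 steps computed alike whose labelled atoms bear over 0.10 e less charge, signs aside, at the transition state, acetonitrile in the conductor-like model lowers the barrier in 31, raises it in 34 and leaves it about the same in 35: this step belongs to the 34 with the higher barrier; in SMD acetonitrile leaves this step's barrier about the same.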